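Two bonds have to be made in `C=C/[CH:1]=[N+:6](/C)[CH2-:4].C/[CH:2]=[CH:8]/OC(F)(F)F>>C=C[C@@H:1]1[N:6](C)[CH2:4][C@H:8](OC(F)(F)F)[C@H:2]1C`: C1-C2 closes one side of the new ring and C4-C8 closes the other. What has to give way is drawn bond order: C1-N6 drops to a single bond, and C2-C8 drops to a single bond. As drawn, from left to right, this step is a 1,3-dipolar cycloaddition of an azomethine ylide to an alkene.

The dipole has N6 as its middle atom, with the formal positive charge. One flanking carbon is C1, which carries the vinyl group and is drawn double to N6; the other is C4, a methylene end with the formal negative charge. A methyl group stands on N6. In the alkene, C2 carries a methyl group, C8 carries the trifluoromethoxy group, and C2-C8 is the drawn double bond. The new bonds pair C1 with C2 and C4 with C8: the vinyl-bearing carbon meets the methyl-bearing carbon, and the methylene end meets the oxygen-bearing carbon. The ring drawn in the product has five atoms: C1, N6, C4, C8 and C2. Its carbons C1, C2 and C8 are drawn as stereocentres, C4 is a methylene group in the ring, and N6 is drawn neutral. The path treated by the calculation is the endo one, with the methyl group on C2 as the reference group.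

The drawing leaves open the energy of this path and the place of its transition state. What follows is electronic energy at B3LYP-D3(BJ)/def2-SVP in the gas phase, with each barrier counted from the complex of the two partners, wherever nothing else is named. Charges are IAO charges and bond orders are Wiberg bond orders in the IAO basis.

The atoms to look at are the pair C1 and C2 and the pair C4 and C8. 3% of the way along the stretch of the path in which the bonds change, the electronic energy at B3LYP-D3(BJ)/def2-SVP in the gas phase lies 3.8 kcal/mol above the complex of the two partners; C1-C2 measures 2.82 Å (bond order 0.07), C4-C8 measures 2.69 Å (0.08).

Where does the transition state lie? The transition state is reached at 36% of the stretch of the path in which the bonds change. C1-C2 and C4-C8 are the bonds to look at there: 36% of the way along the stretch of the path in which the bonds change, the electronic energy at B3LYP-D3(BJ)/def2-SVP in the gas phase lies 7.3 kcal/mol above the complex of the two partners; C1-C2 measures 2.49 Å (bond order 0.25), C4-C8 measures 2.30 Å (0.31).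

How high is the barrier? For this transition state the calculation gives a barrier that comes to 7.3 kcal/mol above the complex of the two partners, in electronic energy at B3LYP-D3(BJ)/def2-SVP in the gas phase. Beside it stands a barrier that comes to 8.1 kcal/mol above the complex of the two partners, in electronic energy at ωB97M-V/def2-TZVP//B3LYP-D3(BJ)/def2-SVP in the gas phase.

How far have the two forming bonds changed at the transition state? At the transition state the two forming bonds stand, on average, at 27% of their change in bond order; under 40% counts as early and over 60% as late, so it is early; the per cent of the stretch measures something else, the place on the way. The path runs in one stage.

The point at 36% of the stretch of the path in which the bonds change is not the path's end: its energy stands 62.5 kcal/mol above the minimum at the product end of the path. The whole path has a reaction energy of -55.2 kcal/mol between the minima at the two ends of the path, in electronic energy at B3LYP-D3(BJ)/def2-SVP in the gas phase. On the same geometries the more reliable ωB97M-V/def2-TZVP gives this step a reaction energy of -65.3 kcal/mol.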